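In the drawing `c1([c:9]c(nc(S)n1)Cc1cccc2c1cccc2)OC[CH:7]=[CH2:3]>>c12c(c(Cc3[c:9]4c(nc(S)n3)OC[CH:7][CH2:3]4)ccc1)cccc2`, the ring carbon C9 of the pyrimidine bears the radical and sits between two ring carbons, one carrying a naphthylmethyl group and the other an allyl ether oxygen. The allyl chain holds the alkene carbons C7 and C3, with C3 at its terminus. The reaction is a six-membered ring closure by an aryl radical onto an allyl group. The C3-C9 bond forms and C3-C7 turns into a single bond, and in the product C7 bears the radical.

The forecaster reasoned that an aryl radical should be very reactive and that exchanging a pi bond for a carbon-carbon sigma bond should release much energy. The forecaster expected an early transition state with a long forming bond. The pyrimidine ring would make the radical more electrophilic and should keep the intrinsic barrier low. The short tether would add a cost, since the allyl group would have to twist to bring C3 over the radical lobe. That tether should also keep the forming bond slightly shorter than in an intermolecular addition.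

The optimised transition state has C3-C9 measuring 2.30 Å at the saddle point and a C3-C7 distance of 1.34 Å at the saddle. The two sides of the step frame these values with a C3-C7 distance of 1.32 Å at the path's reactant end and a C3-C7 distance of 1.48 Å in the path's last minimum. The new ring bond has a C3-C9 distance of 1.51 Å at the path's end. The blind guess of 2.29 Å for C3-C9 in the transition state was 0.01 Å too short.

How high is the climb to this saddle point? The neural network potential OrbMol v2 yielded structures and energies. Barriers count from the minimum on the reactant side, in gas-phase electronic energy. The calculation shows a barrier of 6.7 kcal/mol. On the height of the climb, the blind forecast of 7.5 kcal/mol for the barrier came out 0.8 kcal/mol too high. The step as a whole comes to a reaction energy of -38.1 kcal/mol, from start to end of the path. One starting conformer stands behind the barrier. The potential was trained to match ωB97M-V/def2-TZVPD.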